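On seeing `N[C:6](O)=[O:8].C#[C:1][C:4](=O)O>>C#[C:1][C:6](N)(O)[O:8][C:4](=O)O`, the forecaster thought of an insertion. Partner A is `C#[C:1][C:4](=O)O`, which bears C1 and C4, and partner B is `N[C:6](=[O:8])O`, which bears C6 and O8.

What do the drawings say? In partner A, C1 is the inner carbon of the triple bond and is joined to the carboxyl carbon C4. In partner B, C6 carries an amino group, a hydroxyl group and the double-bonded O8. In the drawn product C6 carries all of these and C1 as well, and O8 links C6 to C4. The triple bond stands on both sides, and C4 keeps its own carbonyl oxygen and hydroxyl group. So C6-C1 forms, O8-C4 forms, C4-C1 breaks, and C6-O8 drops to a single bond. The reacting atoms C1, C4, O8 and C6 form a ring of four atoms at the transition state.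

How costly should that be? The forecaster reasoned that the bond to be broken would be short and strong. It thought the alkynyl group would migrate poorly, because its electrons would be held tightly in linear orbitals. It expected the carboxyl carbon to be electrophilic enough to accept O8. It mistakenly expected the amino and hydroxyl groups to make C6 a fair acceptor of the migrating fragment, when in fact both are π donors that make C6 less electrophilic. It judged that the four-centre geometry would be poorly aligned with no proton relay at hand. The forecaster concluded that the step would be costly.

Where on the path should the saddle point lie? The forecaster pictured C1 roughly midway between C4 and C6. It expected C4-C1 to be somewhat shorter than C6-C1 there. It concluded that the transition state would lie near the middle of the path.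

Now to the calculation. It locates a saddle point with a single imaginary frequency of 557i cm-1. Along the path the bonds change in one stage. The motion along that mode divides among the three bonds. Of the stretching of the three forming and breaking bonds in the imaginary mode, C6-C1 makes up 47%. For the bond that breaks, of the stretching of the three forming and breaking bonds in the imaginary mode, C4-C1 makes up 39%. The bond to oxygen completes the count: of the stretching of the three forming and breaking bonds in the imaginary mode, O8-C4 makes up 14%.

Next come the lengths, beginning with the bond between C6 and C1. The optimised structure has C6-C1 at 2.28 Å at the transition state. The forecast of 2.05 Å for C6-C1 is 0.23 Å shorter than the calculated value. As a yardstick the path offers C6-C1 at 1.48 Å at the product end of the path.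

Then the bond that must break. It begins with C4-C1 at 1.46 Å at the reactant end of the path and stands at C4-C1 at 2.19 Å at the transition state. The forecast of 1.95 Å for C4-C1 is 0.24 Å shorter than the calculated value. The remaining new bond shows O8-C4 at 1.52 Å, against O8-C4 at 1.35 Å at the product end of the path.

One convention comes next: the bond orders are of Wiberg's kind, in the IAO basis and the charges are IAO charges, at B3LYP-D3(BJ)/def2-SVP. How far has each bond come? Around the ring the calculation reports a bond order of 0.19 for C6-C1 at the transition state, a bond order of 0.69 for O8-C4 and a bond order of 0.29 for C4-C1. The drawn carbonyl bond C6-O8 carries a bond order of 1.15 for C6-O8. C6-C1 has covered 19% of the way to its product bond order. O8-C4 has covered 66% of the way to its product bond order. C4-C1 has covered 72% of the way to its product bond order. On average the three forming and breaking bonds stand at 52% of their change in bond order, with a synchronicity of 0.68 at the transition state. The blind forecast that the transition state would be central holds: this is a central transition state.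

What does the climb cost? Energies are given in electronic energy at ωB97M-V/def2-TZVP//B3LYP-D3(BJ)/def2-SVP in the gas phase, unless something else is named, and a barrier is counted from the separated molecules. Reaching this geometry comes at a price for each molecule. Partner A needs 80.4 kcal/mol of electronic energy to distort partner A into its transition-state shape at B3LYP-D3(BJ)/def2-SVP in the gas phase. Partner B needs 23.4 kcal/mol of electronic energy to distort partner B into its transition-state shape at B3LYP-D3(BJ)/def2-SVP in the gas phase. Once both are distorted, the calculation reports an electronic interaction energy of -35.7 kcal/mol between the two distorted partners at the transition state at B3LYP-D3(BJ)/def2-SVP in the gas phase.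

Now the height of the climb itself. The barrier in electronic energy above the separated molecules in the gas phase, always with the saddle point and the minima on both sides as optimised at B3LYP-D3(BJ)/def2-SVP, comes to 68.0 kcal/mol at B3LYP-D3(BJ)/def2-SVP, 70.8 kcal/mol at M06-2X/def2-TZVP and 70.2 kcal/mol at ωB97M-V/def2-TZVP. The blind forecast of 58.0 kcal/mol for the barrier in electronic energy above the separated molecules at ωB97M-V/def2-TZVP//B3LYP-D3(BJ)/def2-SVP in the gas phase lies 12.2 kcal/mol under the calculated value.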